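`CCC(=O)/[CH:7]=[S+:1]/[O-:6].COC(=O)C[C:2]#[CH:8]`

On C7 of `CCC(=O)/[CH:7]=[S+:1]/[O-:6]` sit one hydrogen and a carbonyl group that bears an ethyl group. C7 is double-bonded to S1, which carries the formal positive charge, and O6 on S1 carries the formal negative charge. In `COC(=O)C[C:2]#[CH:8]`, C2 bears a methylene group that leads to the methyl ester, and C8 bears one hydrogen. The whole step as drawn reads `CCC(=O)/[CH:7]=[S+:1]/[O-:6].COC(=O)C[C:2]#[CH:8]>>CCC(=O)[C@@H:7]1[S:1][O:6][C:2](CC(=O)OC)=[CH:8]1`. Two bonds form, C7-C8 and O6-C2. C7-S1 drops to a single bond, and C8-C2 is triple on the left and double on the right. The product `CCC(=O)[C@H:7]1[CH:8]=[C:2](CC(=O)OC)[O:6][S:1]1` holds a ring of five atoms: C7, S1, O6, C2 and C8. That much the drawing settles.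

As drawn, from left to right, this step is a 1,3-dipolar cycloaddition of a sulfine (a thiocarbonyl oxide) to an alkyne. This sulfine has two forms, and this step starts from the one with the larger group on carbon across from the oxygen; its barrier and reaction energy count from that form alone.

What stays open is the energy. How high does the saddle point between these structures stand, counted from where, in what kind of energy, and by which method? Each of those has to be named before a number means anything. What follows is electronic energy at ωB97M-V/def2-TZVP on geometries from B3LYP-D3(BJ)/def2-SVP in the gas phase, with each barrier counted from the separated molecules, wherever nothing else is named. For this sulfine and this alkyne the calculation finds a barrier of 19.1 kcal/mol in electronic energy above the separated molecules at ωB97M-V/def2-TZVP//B3LYP-D3(BJ)/def2-SVP in the gas phase.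

Does that figure belong to the saddle point alone, or also to the method? One way to ask is to keep the structures and change only the level. With the saddle point and the minima on both sides kept as optimised at B3LYP-D3(BJ)/def2-SVP, the barrier in electronic energy above the separated molecules in the gas phase comes to 8.9 kcal/mol at B3LYP-D3(BJ)/def2-SVP, 13.1 kcal/mol at M06-2X/6-31G(d), 15.0 kcal/mol at PBE0-D3(BJ)/def2-TZVP and 19.1 kcal/mol at ωB97M-V/def2-TZVP. How wide is each gap, counted against the level that optimised the geometries? With B3LYP-D3(BJ)/def2-SVP as the reference, M06-2X/6-31G(d)//B3LYP-D3(BJ)/def2-SVP gives a barrier, counted from the separated molecules, that is 4.2 kcal/mol higher, in electronic energy in the gas phase. The second comparison runs the same way: with B3LYP-D3(BJ)/def2-SVP as the reference, PBE0-D3(BJ)/def2-TZVP//B3LYP-D3(BJ)/def2-SVP gives a barrier, counted from the separated molecules, that is 6.1 kcal/mol higher, in electronic energy in the gas phase.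

Everything so far belongs to the gas phase. What happens to the barrier inside a surrounding continuum? Four calculations speak to that. With the first solvent, the barrier, counted from the separated molecules, rises by 2.1 kcal/mol on the way from the gas phase into a conductor-like polarizable continuum model of toluene, at B3LYP-D3(BJ)/def2-SVP, in electronic energy. With the second model of that solvent, the barrier, counted from the separated molecules, rises by 1.9 kcal/mol on the way from the gas phase into the SMD (solvation model based on density) continuum model of toluene, at B3LYP-D3(BJ)/def2-SVP, in electronic energy. In the other solvent, the barrier, counted from the separated molecules, rises by 3.9 kcal/mol on the way from the gas phase into a conductor-like polarizable continuum model of acetonitrile, at B3LYP-D3(BJ)/def2-SVP, in electronic energy. The second model of that solvent brings its own figure: the barrier, counted from the separated molecules, rises by 3.6 kcal/mol on the way from the gas phase into the SMD (solvation model based on density) continuum model of acetonitrile, at B3LYP-D3(BJ)/def2-SVP, in electronic energy.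

One question remains: where does the path lead once the saddle point is passed? The step shows a reaction energy of -55.0 kcal/mol in electronic energy between the minima at the two ends of the path at B3LYP-D3(BJ)/def2-SVP in the gas phase. The path has a reaction energy of -48.0 kcal/mol in electronic energy between the minima at the two ends of the path at ωB97M-V/def2-TZVP//B3LYP-D3(BJ)/def2-SVP in the gas phase.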